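`N#CC[N:7]=[C:6]=[N:9]CC#N.C[C:10](=[O:3])[OH:5]`

I read the groups before anything else. C6 is double-bonded to both N7 and N9. Each of those nitrogens carries a methylene, and each methylene carries a cyano group. The other molecule has a methyl group on C10. C10 also holds O3 by a double bond and O5 by a single bond, and O5 holds H5. The step as drawn is `N#CC[N:7]=[C:6]=[N:9]CC#N.C[C:10](=[O:3])[OH:5]>>C[C:10]([O:3]/[C:6]([NH:7]CC#N)=[N:9]\CC#N)=[O:5]`.

The step drawn here, read from left to right, is an addition of a carboxylic acid to a carbodiimide over a ring of six, giving the O-acylisourea.

Now I list the changes. C6-O3 forms. N7-H5 forms. O5-H5 breaks. N7-C6 drops to a single bond, O3-C10 drops to a single bond, and C10-O5 rises to a double bond. That settles the structures. How high is the barrier? Which kind of energy do I quote? From which starting point do I count?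

I fix the convention now: the setting, unless another is named: electronic energy, ωB97M-V/def2-TZVP//B3LYP-D3(BJ)/def2-SVP, the gas phase; a barrier is measured from the separated molecules. The saddle point then carries a barrier of 7.9 kcal/mol at ωB97M-V/def2-TZVP//B3LYP-D3(BJ)/def2-SVP in the gas phase, in electronic energy, above the separated molecules.

I take zero-point energy next and write down a barrier of 7.1 kcal/mol at ωB97M-V/def2-TZVP//B3LYP-D3(BJ)/def2-SVP in the gas phase, in electronic energy with zero-point energy, above the separated molecules. The enthalpy of activation is the difference in enthalpy between the transition state and the starting molecules, with zero-point and thermal energy included. For enthalpy I note a barrier of 6.6 kcal/mol at ωB97M-V/def2-TZVP//B3LYP-D3(BJ)/def2-SVP in the gas phase, in enthalpy, above the separated molecules.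

Free energy is the next kind, and I record a barrier of 18.1 kcal/mol at ωB97M-V/def2-TZVP//B3LYP-D3(BJ)/def2-SVP in the gas phase, in free energy (harmonic, 1 atm), above the separated molecules. Then I switch the treatment of the low modes and reach a barrier of 19.5 kcal/mol at ωB97M-V/def2-TZVP//B3LYP-D3(BJ)/def2-SVP in the gas phase, in free energy (low modes after Grimme, 1 atm), above the separated molecules. The standard state is my last switch. The harmonic route now stands at a barrier of 16.2 kcal/mol at ωB97M-V/def2-TZVP//B3LYP-D3(BJ)/def2-SVP in the gas phase, in free energy (harmonic, 1 M), above the separated molecules. The route with Grimme's low modes stands at a barrier of 17.6 kcal/mol at ωB97M-V/def2-TZVP//B3LYP-D3(BJ)/def2-SVP in the gas phase, in free energy (low modes after Grimme, 1 M), above the separated molecules.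

I turn to the zero. The two partners form a complex, and that minimum at the reactant end of the path is a starting point of its own. From the complex I count a barrier of 17.0 kcal/mol at ωB97M-V/def2-TZVP//B3LYP-D3(BJ)/def2-SVP in the gas phase, in electronic energy, above the complex of the two partners. In free energy the same minimum gives a barrier of 15.6 kcal/mol at ωB97M-V/def2-TZVP//B3LYP-D3(BJ)/def2-SVP in the gas phase, in free energy (low modes after Grimme, 1 M), above the complex of the two partners.

How far apart do the two zeros lie at the level of the geometries? Counted from the complex of the two partners the barrier in electronic energy at B3LYP-D3(BJ)/def2-SVP in the gas phase is 13.1 kcal/mol higher than counted from the separated molecules. One caution: in a basis of this size each partner borrows the other's basis functions once the two are close, which lowers the complex and the transition state by a few kcal/mol against the separated molecules (basis-set superposition).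

Where does the step lead? The path shows a reaction energy of -12.9 kcal/mol at B3LYP-D3(BJ)/def2-SVP in the gas phase, in electronic energy, between the minima at the two ends of the path. The step shows a reaction energy of -13.9 kcal/mol at ωB97M-V/def2-TZVP//B3LYP-D3(BJ)/def2-SVP in the gas phase, in electronic energy, between the minima at the two ends of the path.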